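`Clc1ccc([N:3]=[N+:4]=[N-:1])cc1.O=C1NC(=O)[CH:9]=[CH:6]1`

I begin with what stays put. Both reactions share one partner, `O=C1NC(=O)[CH:9]=[CH:6]1`. It is a ring of five atoms, with a double bond between C6 and C9 and two carbonyl carbons joined through a ring nitrogen. Both reactions also bring a chain of three nitrogens, N3, N4 and N1, with N4 in the middle. The same two bonds form in each: N3-C6 and N1-C9. C6-C9 drops to a single bond, and so does N3-N4. The atoms N3, N4, N1, C9 and C6 then close a new ring of five, fused to the old one along C6-C9. I write out the 4-chlorophenyl reaction: `Clc1ccc([N:3]=[N+:4]=[N-:1])cc1.O=C1NC(=O)[CH:9]=[CH:6]1>>O=C1NC(=O)[C@@H:9]2[N:1]=[N:4][N:3](c3ccc(Cl)cc3)[C@H:6]12`. I set the methylsulfonyl reaction beside it: `CS(=O)(=O)[N:3]=[N+:4]=[N-:1].O=C1NC(=O)[CH:9]=[CH:6]1>>CS(=O)(=O)[N:3]1[N:4]=[N:1][C@@H:9]2C(=O)NC(=O)[C@H:6]12`.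

Now the one change. It is the group on N3. The 4-chlorophenyl member has a benzene ring bonded to N3, with chlorine opposite that bond. The methylsulfonyl member has a sulfur bonded to N3, bearing two oxygens and a methyl group. The change sits directly on a reacting atom, one that takes on the new bond N3-C6.

I have three questions. How high is each barrier? What charge sits on the reacting nitrogens at the transition state? Where does each reaction end? I take them in that sequence.

Barriers come first. Energies are given in electronic energy at ωB97M-V/def2-TZVP//B3LYP-D3(BJ)/def2-SVP in the gas phase and a barrier is counted from the separated molecules, unless something else is named. For this pair, the calculation says that going from the methylsulfonyl member to the 4-chlorophenyl member lowers the barrier in electronic energy above the separated molecules at ωB97M-V/def2-TZVP//B3LYP-D3(BJ)/def2-SVP in the gas phase by 3.2 kcal/mol, from 19.1 kcal/mol to 15.9 kcal/mol. I hold on to those two numbers and go to the transition states.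

At each transition state the reacting atoms form a ring of five atoms. I now need charges. Bond orders are Wiberg bond orders in the IAO basis and charges are IAO charges, at B3LYP-D3(BJ)/def2-SVP. The group stands on N3. The next atom to ask about is N3 itself. What charge does it carry in each member? The charge on N3 at the transition state of the methylsulfonyl member, -0.42 e, is more negative than that at the transition state of the 4-chlorophenyl member, -0.15 e. I move along the chain to its other end. N1 is the nitrogen that takes on the new bond N1-C9. What charge does it carry? The charge on N1 at the transition state of the methylsulfonyl member, -0.10 e, is more positive than that at the transition state of the 4-chlorophenyl member, -0.13 e.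

Now the two carbons, and the progress of the new bonds. What do C6 and C9 carry, and how evenly do the two new bonds grow? The two members are about the same in the mean share of their change in bond order that the two forming bonds have made, the charge on C6, the charge on C9 and the synchronicity, all at the transition state. I leave that finding as it stands.

The end of the step comes next. Both products hold the new ring. Where does each sit in energy? The reaction energy in electronic energy between the separate, relaxed molecules of the two sides at ωB97M-V/def2-TZVP//B3LYP-D3(BJ)/def2-SVP in the gas phase for the methylsulfonyl member, -25.7 kcal/mol, is higher than that for the 4-chlorophenyl member, -28.6 kcal/mol. I look at the two barriers once more. The barrier in electronic energy above the separated molecules at B3LYP-D3(BJ)/def2-SVP in the gas phase for the methylsulfonyl member, 10.2 kcal/mol, and that for the 4-chlorophenyl member, 9.7 kcal/mol, are about the same.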